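Start with what is drawn. One partner is `[CH2:3]=[CH:8]C`. C8 and C3 are the two ends of its double bond; C8 carries a methyl group and C3 is a methylene end. The other partner is `[O:4]=[C:7]([O:9][OH:2])c1cccc([N+](=O)[O-])c1`, a benzene ring with a nitro group meta to C7. C7 bears the carbonyl oxygen O4 and also O9, O9 is joined to O2, and O2 carries H2.

The whole change reads `C[CH:8]=[CH2:3].O=[N+]([O-])c1cccc([C:7](=[O:4])[O:9][OH:2])c1>>C[C@H:8]1[CH2:3][O:2]1.O=[N+]([O-])c1cccc([C:7]([OH:4])=[O:9])c1`.

The step drawn here, read from left to right, is an epoxidation of an alkene by a peracid (the Prilezhaev reaction).

Read off the two sides, C3-O2 forms, C8-O2 forms and H2-O4 forms, while O2-H2 breaks and O2-O9 breaks. O2 ends up in a three-membered ring with C3 and C8.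

From these structures one would expect the height of the barrier to depend on the weak peroxide bond, the alkene and the peracid. The methyl group on C8 should make the alkene a better nucleophile toward the electrophilic oxygen. The forecaster reasoned that the nitro group would make the peroxide oxygen more electrophilic. It should also ease the barrier against a plain aromatic peracid. As for the overall energy, the forecaster argued that a weak oxygen-oxygen bond and a carbon-carbon pi bond would be traded for two strong carbon-oxygen bonds. The three-membered ring should offset only part of that gain.

How high is the climb? For all that comes next, unless something else is named, barriers are counted from the separated molecules and given in electronic energy, in the gas phase, at ωB97M-V/def2-TZVP//B3LYP-D3(BJ)/def2-SVP. The calculation finds a barrier of 20.8 kcal/mol above the separated molecules, in electronic energy at ωB97M-V/def2-TZVP//B3LYP-D3(BJ)/def2-SVP in the gas phase. The blind forecast of 15.0 kcal/mol for the barrier in electronic energy above the separated molecules at ωB97M-V/def2-TZVP//B3LYP-D3(BJ)/def2-SVP in the gas phase was 5.8 kcal/mol too low.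

The structures can stay as they are while the method changes. Level after level on the same structures (the saddle point and the minima on both sides, from B3LYP-D3(BJ)/def2-SVP), the barrier in electronic energy above the separated molecules in the gas phase reads 10.6 kcal/mol at B3LYP-D3(BJ)/def2-SVP, 12.0 kcal/mol at B3LYP/6-31G(d), 8.2 kcal/mol at B3LYP-D3(BJ)/6-31G(d), 20.6 kcal/mol at ωB97X-D/def2-TZVP and 20.8 kcal/mol at ωB97M-V/def2-TZVP. Take the method of the geometries as the reference for each swap. In electronic energy in the gas phase, the change from B3LYP-D3(BJ)/def2-SVP to B3LYP/6-31G(d)//B3LYP-D3(BJ)/def2-SVP raises the barrier, counted from the separated molecules, by 1.4 kcal/mol. Next, in electronic energy in the gas phase, the change from B3LYP-D3(BJ)/def2-SVP to B3LYP-D3(BJ)/6-31G(d)//B3LYP-D3(BJ)/def2-SVP lowers the barrier, counted from the separated molecules, by 2.4 kcal/mol. Then, in electronic energy in the gas phase, the change from B3LYP-D3(BJ)/def2-SVP to ωB97X-D/def2-TZVP//B3LYP-D3(BJ)/def2-SVP raises the barrier, counted from the separated molecules, by 10.0 kcal/mol.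

Now to where the step leads. The step delivers a -56.9 kcal/mol reaction energy between the minima at the two ends of the path, in electronic energy at ωB97M-V/def2-TZVP//B3LYP-D3(BJ)/def2-SVP in the gas phase. The method of the geometries shows a -57.3 kcal/mol reaction energy between the minima at the two ends of the path, in electronic energy at B3LYP-D3(BJ)/def2-SVP in the gas phase. Last comes a -51.5 kcal/mol reaction energy between the separate, relaxed molecules of the two sides, in electronic energy at ωB97M-V/def2-TZVP//B3LYP-D3(BJ)/def2-SVP in the gas phase. The blind forecast of -52.0 kcal/mol for the reaction energy in electronic energy between the separate, relaxed molecules of the two sides at ωB97M-V/def2-TZVP//B3LYP-D3(BJ)/def2-SVP in the gas phase was 0.5 kcal/mol too low, which counts as a hit.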